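A: Which bonds form and break in this step? `[CoH:4]<-1(<-[P:1](C)(C)C)(<-[C-]#[O+])(<-[C-:5]#[O+])<-[CH2:3]=[CH:2]1c1cc(ccc1)/C=C/C(=O)C[C@@H]1O[C@@H]([C@@H]([C@@H]([C@H]1O)O)O)CO>>[Co:4](<-[C-:5]#[O+])(<-[C-]#[O+])([C@@H:2](c1cccc(c1)/C=C/C(C[C@H]1[C@@H]([C@@H](O)[C@H]([C@H](O1)CO)O)O)=O)[CH3:3])<-[P:1](C)(C)C`

B: C3-H4 forms, and Co4-H4 and Co4-C3 pass into an agostic contact.

A: What kind of step is this?

B: The step is a hydride shift from cobalt to the end carbon of a bound alkene.

A: And what sits on the metal?

B: At the start Co4 holds trimethylphosphine and two carbon monoxide ligands. Co4 also carries H4 and holds C2 and C3 side-on. C2 bears a benzene ring with an enone at its meta position, and the enone ends in a sugar ring. In the end structure, C2 is bonded to Co4 and C3 is a methyl group. The alkene starts lined up with the bond from Co4 to H4. On Co4, P1 starts opposite H4, and at the end it still stands opposite H4.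

A: What is the method behind the numbers?

B: The origin of both geometries and energies is a neural network potential, OrbMol v2; OrbMol v2 imitates ωB97M-V/def2-TZVPD, and a small network taught at that level on similar steps corrected energies and geometries alike. The complex was computed as a singlet at all three points.

A: The forecaster was given the structures, the type of step, the method and a remark on the start, but no number. The forecaster judged that little reorganisation stood between the start and the slide of H4 onto C3. It reasoned that the strongly donating phosphine made H4 more hydridic, while the carbonyls kept the alkene electrophilic enough to accept it. It expected a modest barrier, given a fairly weak first-row metal-hydrogen bond and a directional, low-cost orbital shift. It judged the benzylic carbon a help to the new metal-carbon bond, the remote enone and sugar a minor influence, and the crowded secondary alkyl a small cost. It reasoned that the product lost a ligand site but recovered through an agostic contact from the new methyl group or a side-on contact from the aryl ring, and it expected a slightly downhill step. It also expected a fairly early to central saddle point, very tight around Co4, H4 and C3, with H4 still near the metal and C3-H4 long but well engaged.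

B: What did the calculation find for the energies?

A: The scale is gas-phase electronic energy, from the first minimum. The computation gives a 1.4 kcal/mol barrier. A single starting conformer stands behind the barrier. The end lies 3.0 kcal/mol below the start, and the profile has an activation barrier of 4.4 kcal/mol for the way back. In one direction, forward or back, the barrier is near the method's error. The forecast of 9.0 kcal/mol for the barrier was 7.6 kcal/mol too high. For end minus start the guess, -3.0 kcal/mol, equals what was computed.

B: And what did it find for the lengths around the moving hydrogen?

A: C3-H4 goes from 1.67 Å at the saddle to 1.21 Å in the second minimum. In the first minimum Co4-H4 is 1.47 Å, at the saddle point 1.49 Å, in the second minimum 1.64 Å. At the saddle point Co4-C3 reads 2.11 Å; it is 2.17 Å in the first minimum and 2.13 Å in the second minimum. At the saddle point Co4-C2 is 2.10 Å, in the second minimum 1.99 Å. In the first minimum C2-C3 is 1.37 Å, at the saddle point 1.40 Å, in the second minimum 1.47 Å. Co4-P1 runs from 2.20 Å through 2.17 Å at the saddle to 2.14 Å. The guess of 1.65 Å for C3-H4 at the transition state came out 0.02 Å too short. The forecast of 1.52 Å for Co4-H4 at the saddle point came out 0.03 Å too long. Though it is not drawn, at the end H4 and C3 are still held by Co4, an agostic contact.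

B: What limits apply to these results?

A: This is a single step of the cycle, from a complex taken as already formed. Forms with the ligands rearranged were not computed. No other reactive group of the molecule was tested. The electronic energies include no zero-point energy, and a hydrogen moves in this step. The drawing fixed which carbon ends on cobalt, and the calculation did not choose it.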